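`C[C:5]1=[C:1](C)[C@H:6](c2cccnc2)[C:8]1=O`

Student: When this ring opens, what happens at the transition state, and what does the step cost?

Tutor: How long is the C8-C6 bond at the transition state? Begin with the drawing, and read it slowly: `C[C:5]1=[C:1](C)[C@H:6](c2cccnc2)[C:8]1=O>>C[C:5](/[C:1](C)=[CH:6]\c1cccnc1)=[C:8]=O`.

As drawn, from left to right, this step is an electrocyclic ring opening of a cyclobutenone to a vinylketene.

The reactant holds a four-membered ring. Its atoms are C5, C1, C6 and C8. C5 and C1 each carry a methyl group and share the double bond of the ring. C6 carries one hydrogen and a pyridine ring, and it is a stereocentre. C8 is the carbonyl carbon, bonded to both C5 and C6.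

As drawn, one bond breaks, C8-C6. Look next at what the drawing does to the bonds around it: C8-C5 rises to a double bond, C1-C6 rises to a double bond, and C5-C1 drops to a single bond. The open chain keeps both methyl groups, and the pyridine ring stays on C6. Now we can put our questions to the calculation.

Take the length of the breaking bond. The optimised structures have C8-C6 at 1.58 Å at the reactant end of the path and C8-C6 at 2.16 Å at the transition state.

Next, how much of that bond remains there? By bond order is meant the Wiberg bond order in the IAO basis, by charge the IAO charge, at B3LYP-D3(BJ)/def2-SVP. The same structure carries a C8-C6 bond order of 0.36 at the transition state, and C8-C6 stands at 62% of its change in bond order.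

What about the bonds that the drawing rewrites around it? This structure has a C8-C5 bond order of 1.31, a C1-C6 bond order of 1.28 and a C5-C1 bond order of 1.37.

Which charge does each end of the breaking bond carry along the way? The carbonyl end shows C8 with a charge of 0.37 e at the reactant end of the path and C8 with a charge of 0.41 e at the transition state. The other end shows C6 with a charge of -0.17 e at the reactant end of the path and C6 with a charge of -0.23 e at the transition state.

Where does this structure lie between reactant and product? In the calculation, the transition state is late, and the path runs in one stage.

That leaves the energies: how high is the climb, and where does the step end? Here, energies are given in enthalpy at ωB97M-V/def2-TZVP//B3LYP-D3(BJ)/def2-SVP in the gas phase, unless something else is named, and a barrier is counted from the minimum at the reactant end of the path. The calculation gives a barrier of 29.0 kcal/mol above the minimum at the reactant end of the path, in enthalpy at ωB97M-V/def2-TZVP//B3LYP-D3(BJ)/def2-SVP in the gas phase. The step ends with a 6.2 kcal/mol reaction energy between the minima at the two ends of the path, in enthalpy at ωB97M-V/def2-TZVP//B3LYP-D3(BJ)/def2-SVP in the gas phase.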